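`CC[CH:5]1[CH:9]=[CH:7][CH:8]=[CH:1]1>>CC[C:5]1=[CH:9][CH:7]=[CH:8][CH2:1]1`

`COC(=O)[CH:5]1[CH:9]=[CH:7][CH:8]=[CH:1]1>>COC(=O)[C:5]1=[CH:9][CH:7]=[CH:8][CH2:1]1`

One class holds both reactions shown: taken from left to right as drawn, either one is a [1,5]-sigmatropic hydrogen shift.

Both the ethyl member and the methoxycarbonyl member have a ring of five carbon atoms, C5, C9, C7, C8 and C1, on each side of the arrow. The left-hand side of each is a diene in which C5 bears H5 and C1 bears one hydrogen; the right-hand side is an isomeric diene in which C5 bears no hydrogen and C1 is a methylene carbon. The right-hand side has a new bond H5-C1 and double bonds at C5-C9 and C7-C8, which are single on the left. H5-C5 is gone, and C9-C7 and C8-C1, double on the left, are single bonds on the right. The one group changed from member to member is the group on C5: an ethyl group in the ethyl member, a methoxycarbonyl group in the methoxycarbonyl member. On the left-hand side it sits on C5, an atom whose bonds change, and on the right-hand side it sits on that same atom, now a double-bonded ring carbon.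

The structures of reactants and products were optimised once, in the gas phase, and both media use them; the reaction energies compared are electronic ones, from the single level B3LYP-D3(BJ)/def2-SVP; either member's reaction energy is a difference between the reactant and the product, each at its lowest located minimum: right-hand side less left-hand side; lower means further towards the negative; at 1.0 kcal/mol or less apart, two reaction energies are too close to call.

The reaction energies in the gas phase are -3.4 kcal/mol (the ethyl member) and -8.3 kcal/mol (the methoxycarbonyl member); the methoxycarbonyl member's reaction energy is the lower of the two, by 4.9 kcal/mol.

In a conductor-like polarizable continuum model of toluene, -3.4 kcal/mol is computed as the reaction energy of the ethyl member, -8.3 kcal/mol as that of the methoxycarbonyl member, so that the methoxycarbonyl member lies 4.9 kcal/mol lower.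

On paper, the methoxycarbonyl member's reaction forwards and the ethyl member's backwards add up to an exchange, whose energy is the methoxycarbonyl member's reaction energy less the ethyl member's.

The step from the gas phase to the conductor-like model of toluene changes the reaction energy of the ethyl member by 0.0 kcal/mol and that of the methoxycarbonyl member by 0.0 kcal/mol; the difference is -4.9 kcal/mol both times: unchanged to the tenth.

For 146 pairs from 105 reactions of the class, the median sizes are 0.2 kcal/mol for the shift of a reaction energy and 0.2 kcal/mol for the change of a difference; in eight pairs out of ten the change stays at 0.4 kcal/mol or less; for the 81 pairs that can be ranked in the gas phase, the ranking in the conductor-like model of toluene is the same in 71, reversed in none and too close to call in 10; that count includes this pair.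

Looking ahead to the next pair of this class, the difference in the gas phase serves as the estimate in the conductor-like model of toluene, to within 0.4 kcal/mol eight times out of ten; of the 81 ranked pairs the ranking survives in 71; single reaction energies are shifted no more than differences in this class: 0.2 kcal/mol against 0.2 kcal/mol in the median; the accuracy of the continuum model is not what these counts test.

The rule holds exactly here: the difference is the same to the tenth at both settings; in the gas phase as in the conductor-like model of toluene, the lower reaction energy belongs to the methoxycarbonyl member.

How often such an estimate holds was counted on some computed cases of the class; for further cases it may hold less often.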